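Let us put the step on the board: `CC[C:7](C)=[N+:1]=[N-:8].c1ccc(C[C:6]#[CH:4])nc1>>CC[C@@:7]1(C)[N:1]=[N:8][C:6](Cc2ccccn2)=[CH:4]1`. We start with what sits at the reacting atoms. C7, the diazo carbon, carries a methyl group and an ethyl group and has no hydrogen. N1 is the central nitrogen and N8 the terminal one, with formal charges of plus and minus on them. On the other partner, C4 is the alkyne end with its one hydrogen. C6 is the inner alkyne carbon, and it carries a methylene group linked to the pyridine ring at the carbon next to the ring nitrogen.

As drawn, from left to right, this step is a 1,3-dipolar cycloaddition of a diazo compound to an alkyne. Two bonds form, C7-C4 and N8-C6, and they close a ring of five atoms: C7, N1, N8, C6 and C4. C7-N1 drops to a single bond, and C4-C6, drawn triple on the left, is drawn double on the right.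

This step has a saddle point, and we want its height. How high is it, and above which starting point? What happens to the number when the same geometries go to other levels?

The setting, unless another is named: electronic energy, ωB97M-V/def2-TZVP//B3LYP-D3(BJ)/def2-SVP, the gas phase, with a barrier measured from the separated molecules. For our saddle point the calculation gives a barrier of 11.6 kcal/mol above the separated molecules, in electronic energy at ωB97M-V/def2-TZVP//B3LYP-D3(BJ)/def2-SVP in the gas phase.

Two partners can also meet and sit as a complex, and that complex is a starting point of its own. From that zero the same saddle point carries a barrier of 15.1 kcal/mol above the complex of the two partners, in electronic energy at ωB97M-V/def2-TZVP//B3LYP-D3(BJ)/def2-SVP in the gas phase.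

How far apart do the two zeros lie at the level that produced the geometries? There the count starts with a barrier of 8.6 kcal/mol above the separated molecules, in electronic energy at B3LYP-D3(BJ)/def2-SVP in the gas phase. Counted from the complex of the two partners the barrier in electronic energy at B3LYP-D3(BJ)/def2-SVP in the gas phase is 4.8 kcal/mol higher than counted from the separated molecules. One caution: in a basis of this size each partner borrows the other's basis functions once the two are close, which lowers the complex and the transition state by a few kcal/mol against the separated molecules (basis-set superposition).

Now we hold the geometries fixed and change only the method. Side by side, the barrier in electronic energy above the separated molecules in the gas phase, always with the saddle point and the minima on both sides as optimised at B3LYP-D3(BJ)/def2-SVP, comes to 8.6 kcal/mol at B3LYP-D3(BJ)/def2-SVP, 7.3 kcal/mol at B3LYP-D3(BJ)/6-31G(d), 10.3 kcal/mol at M06-2X/6-31G(d), 9.7 kcal/mol at PBE0-D3(BJ)/def2-TZVP and 11.6 kcal/mol at ωB97M-V/def2-TZVP.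

We take the shifts one at a time. With B3LYP-D3(BJ)/def2-SVP as the reference, B3LYP-D3(BJ)/6-31G(d)//B3LYP-D3(BJ)/def2-SVP gives a barrier, counted from the separated molecules, that is 1.3 kcal/mol lower, in electronic energy in the gas phase. Next on the board, with B3LYP-D3(BJ)/def2-SVP as the reference, M06-2X/6-31G(d)//B3LYP-D3(BJ)/def2-SVP gives a barrier, counted from the separated molecules, that is 1.7 kcal/mol higher, in electronic energy in the gas phase. Finishing the row, with B3LYP-D3(BJ)/def2-SVP as the reference, PBE0-D3(BJ)/def2-TZVP//B3LYP-D3(BJ)/def2-SVP gives a barrier, counted from the separated molecules, that is 1.1 kcal/mol higher, in electronic energy in the gas phase.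

Where does the step lead? The ring closes with a reaction energy of -57.7 kcal/mol between the minima at the two ends of the path, in electronic energy at ωB97M-V/def2-TZVP//B3LYP-D3(BJ)/def2-SVP in the gas phase. The same path carries a reaction energy of -53.2 kcal/mol between the minima at the two ends of the path, in electronic energy at B3LYP-D3(BJ)/def2-SVP in the gas phase.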